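The question: what is the barrier of the step `Fc1cccc([C:5]([CH:1]=[C:7]=[O:9])=[O:6])c1.[CH:2]#[CH:3]>>Fc1cccc(-[c:5]2[cH:1][c:7](=[O:9])[cH:3][cH:2][o:6]2)c1`, and on what does the quoted number depend?

In the first reactant, C5 carries a fluorophenyl ring and the carbonyl oxygen O6, and it is joined to C1. C1 bears one hydrogen and is joined to the ketene carbon C7, which holds O9. The two carbons of acetylene, C2 and C3, each bear one hydrogen and no other group. Two bonds form, O6-C2 and C7-C3, so a six-membered ring closes through O6, C5, C1, C7, C3 and C2.

The step drawn here, read from left to right, is a [4+2] cycloaddition of an alpha-oxoketene with an alkyne to a 4H-pyran-4-one.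

The forecaster reasoned that C7 would be strongly electrophilic. It reasoned that acetylene would be a mediocre partner with a stiff triple bond. It thought the fluorophenyl group on C5 would help only slightly. The barrier should therefore lie above that for an enol ether partner but below that for an all-carbon cycloaddition of an unactivated alkyne. For the reaction energy, the forecaster argued that two pi bonds would be traded for two sigma bonds. It expected the linear ketene to become an ordinary conjugated carbonyl. The new ring should add cyclic delocalization through the ring oxygen and the carbonyl. The step should therefore release considerably more energy than a plain carbocyclic cycloaddition.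

Unless something else is named, an energy here is an electronic energy at ωB97M-V/def2-TZVP on geometries from B3LYP-D3(BJ)/def2-SVP in the gas phase, and a barrier is counted from the separated molecules.

The calculation arrives at a barrier in electronic energy above the separated molecules at ωB97M-V/def2-TZVP//B3LYP-D3(BJ)/def2-SVP in the gas phase that comes to 22.5 kcal/mol.

The blind forecast of 22.0 kcal/mol for the barrier in electronic energy above the separated molecules at ωB97M-V/def2-TZVP//B3LYP-D3(BJ)/def2-SVP in the gas phase was 0.5 kcal/mol too low, which counts as a hit.

The next entry for the same saddle point is a barrier in electronic energy with zero-point energy above the separated molecules at ωB97M-V/def2-TZVP//B3LYP-D3(BJ)/def2-SVP in the gas phase that comes to 23.7 kcal/mol. Thermal terms then bring a barrier in enthalpy above the separated molecules at ωB97M-V/def2-TZVP//B3LYP-D3(BJ)/def2-SVP in the gas phase that comes to 22.8 kcal/mol.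

The free energy of activation is the free-energy difference between the saddle point and the starting state, the quantity that enters the rate constant of transition-state theory.

The first entry of this kind is a barrier in free energy (harmonic, 1 atm) above the separated molecules at ωB97M-V/def2-TZVP//B3LYP-D3(BJ)/def2-SVP in the gas phase that comes to 33.9 kcal/mol. A change in the handling of the soft vibrations leads to a barrier in free energy (low modes after Grimme, 1 atm) above the separated molecules at ωB97M-V/def2-TZVP//B3LYP-D3(BJ)/def2-SVP in the gas phase that comes to 34.1 kcal/mol. A change of standard state then leads to a barrier in free energy (harmonic, 1 M) above the separated molecules at ωB97M-V/def2-TZVP//B3LYP-D3(BJ)/def2-SVP in the gas phase that comes to 32.1 kcal/mol, and with the soft vibrations handled as before to a barrier in free energy (low modes after Grimme, 1 M) above the separated molecules at ωB97M-V/def2-TZVP//B3LYP-D3(BJ)/def2-SVP in the gas phase that comes to 32.2 kcal/mol.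

All of these entries share one starting point. The other starting point is the minimum at the reactant end of the path, where the two molecules lie side by side. The same saddle point there shows a barrier in electronic energy above the complex of the two partners at ωB97M-V/def2-TZVP//B3LYP-D3(BJ)/def2-SVP in the gas phase that comes to 25.7 kcal/mol. Its free-energy counterpart is a barrier in free energy (low modes after Grimme, 1 M) above the complex of the two partners at ωB97M-V/def2-TZVP//B3LYP-D3(BJ)/def2-SVP in the gas phase that comes to 28.1 kcal/mol.

The path ends at the pyranone `O=c1ccoc(-c2cccc(F)c2)c1`.

The step has a -53.8 kcal/mol reaction energy in electronic energy between the minima at the two ends of the path at ωB97M-V/def2-TZVP//B3LYP-D3(BJ)/def2-SVP in the gas phase.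

The geometry method shows a -58.9 kcal/mol reaction energy in electronic energy between the minima at the two ends of the path at B3LYP-D3(BJ)/def2-SVP in the gas phase.

The two sides show a -57.2 kcal/mol reaction energy in electronic energy between the separate, relaxed molecules of the two sides at ωB97M-V/def2-TZVP//B3LYP-D3(BJ)/def2-SVP in the gas phase.

The blind forecast of -66.0 kcal/mol for the reaction energy in electronic energy between the separate, relaxed molecules of the two sides at ωB97M-V/def2-TZVP//B3LYP-D3(BJ)/def2-SVP in the gas phase was 8.8 kcal/mol too low.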